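In `Fc1cccc([N+:8](=[CH2:3])[CH-:5]/[CH:10]=[CH:9]\[CH3:1])c1>>Fc1cccc([N:8]([CH3:3])/[CH:5]=[CH:10]\[CH:9]=[CH2:1])c1`, the reacting atoms are C1 and C3. C1 is a methyl carbon on C9 and holds H1, while C3 is a methylene end double-bonded to N8, which also carries a meta-fluorophenyl group. The step drawn here, read from left to right, is a [1,6] shift of hydrogen from a methyl group, cis to the dipole on the far carbon of the vinyl group, to the methylene end of a vinyl azomethine ylide, giving an N-methyl-1-aminodiene.

What is each molecule? On the left stands the ylide: N8 bears the formal positive charge and its neighbour C5 the formal negative charge. C5 holds one hydrogen and is joined to C10, and C10 is double-bonded to C9. On the right stands a neutral molecule, in which neither N8 nor C5 bears a formal charge. N8 there has three single bonds, to the fluorophenyl ring, to C3 and to C5.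

Which bonds are new and which are gone? H1-C3 forms and H1-C1 breaks, as H1 passes from C1 to C3. C3 is a methyl carbon on the right, and C1 is a methylene end holding two hydrogens.

Which bonds change between single and double? N8-C3 and C9-C10 each drop to a single bond. C1-C9 and C10-C5 each rise to a double bond. C10-C5 is drawn cis, with N8 and C9 on the same side.

The comparison is of electronic energies in the gas phase; a reaction energy is the difference between the reactant and the product, each at its lowest located minimum; the two levels differ in how the energy is computed, not in the structures: the geometries are those of B3LYP-D3(BJ)/def2-SVP. For this step the calculation gives a reaction energy of -26.4 kcal/mol at B3LYP-D3(BJ)/def2-SVP and of -30.6 kcal/mol at ωB97M-V/def2-TZVP; that is a shift of -4.2 kcal/mol. Among the 127 steps counted for this class, the shift has a median of -4.5 kcal/mol, eight of ten from -5.7 kcal/mol to -3.3 kcal/mol; this step is not among those counted; it lies inside that span. With a further step of this class in hand, its reaction energy at B3LYP-D3(BJ)/def2-SVP less 4.5 kcal/mol stands for the one at ωB97M-V/def2-TZVP, with a margin of 1.2 kcal/mol (how far that span reaches from its median); what the margin covers is the shift's spread among the counted steps, not the error of either level. Applied to this step, the rule turns -26.4 kcal/mol into -30.9 kcal/mol (less 4.5 kcal/mol); the value computed at ωB97M-V/def2-TZVP is -30.6 kcal/mol, 0.3 kcal/mol away, inside the margin; taken over unchanged, the value at B3LYP-D3(BJ)/def2-SVP would lie 4.2 kcal/mol from the one at ωB97M-V/def2-TZVP.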